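The bonds to make and break, named by their atom labels, come straight off this drawing: `[H]/[N:1]=[N+:9](/C)[CH-:7]C.[CH4:6]>>C[CH:7]([N:9](C)[NH2:1])[CH3:6]`. Sorted by what happens to the bonds, this step stands with steps that start from two molecules, from a public data set, recomputed at one level, in which likewise a carbon-carbon bond forms, a hydrogen-nitrogen bond forms, a carbon-hydrogen bond breaks and a nitrogen-nitrogen double bond becomes a single bond. For the class it counts which bonds change and which of them share an atom, nothing else in the molecules; no member has more than 9 non-hydrogen atoms.

One molecule, `[H]/[N:1]=[N+:9](/C)[CH-:7]C`, has five heavy atoms. N1 carries one hydrogen and a double bond to N9. N9 carries the formal plus charge, a methyl group and a single bond to C7. C7 carries the formal minus charge, one hydrogen and a methyl group. The plus on N9 and the minus on C7 cancel, so that molecule is neutral overall as drawn. The other molecule, `[CH4:6]`, is methane: C6 is its carbon, and it carries H6 and three further hydrogens. On the methane side, C6-H6 breaks, and H6 ends up on N1 in the new bond N1-H6. C7-C6 forms between the methane carbon and the carbon drawn with the minus charge. N9-N1 drops to a single bond. At the saddle point the reacting atoms C7, N9, N1, H6 and C6 form a ring of five atoms. The product, `C[CH:7]([CH3:6])[N:9](C)[NH2:1]`, carries no formal charge. New in it are the isopropyl group on N9, built from C7 with its original methyl group and C6, and the two hydrogens on N1, one of them H6.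

The two barriers are taken from the separated molecules; one level serves throughout, B3LYP-D3(BJ)/def2-SVP, for geometries and harmonic frequencies too; free energies are for ideal gases at 1 atm each, 298.15 K; in this class two molecules meet at the saddle point. To reach a free energy of activation the electronic barrier is corrected for zero-point energy, for thermal enthalpy and, through minus the temperature times its change, for entropy. This step's barrier is 39.6 kcal/mol in electronic energy and 47.7 kcal/mol in free energy: a correction of +8.1 kcal/mol. The entropy term alone comes to +9.7 kcal/mol: at the saddle point two molecules move as one unit, and free motion has turned into vibration. +9.2 kcal/mol is the median correction over 36 of the class's steps, and +8.4 kcal/mol to +10.7 kcal/mol holds four in five of them; the step told here lies under that range. Adding 9.2 kcal/mol to the electronic barrier of each of these steps gave the one in free energy to within 1.5 kcal/mol in at least four cases in five: the margin to keep. On this step the rule predicts 48.8 kcal/mol, the calculation finds 47.7 kcal/mol, 1.1 kcal/mol away, inside the margin; the margin is the greater distance from the median to an end of the range, so a step past the end nearer the median may still fall inside it.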